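`CC(=O)OC[C:6]1=[CH:9][CH:8]=[CH:3][CH2:10][S:5](=O)(=O)[CH2:7]1`

Start at the sulfur: S5 is a ring sulfone sulfur bearing two oxo oxygens, and its two ring neighbours, C10 and C7, are both methylene carbons. C7 is bonded to C6, which bears no hydrogen and carries an acetoxymethyl group, a methylene joined through oxygen to an acetyl carbonyl. C10 is bonded to C3, which bears one hydrogen, as do C8 and C9. The ring has seven members, in the order S5, C7, C6, C9, C8, C3, C10. The reaction as drawn: `CC(=O)OC[C:6]1=[CH:9][CH:8]=[CH:3][CH2:10][S:5](=O)(=O)[CH2:7]1>>CC(=O)OC[C:6](/[CH:9]=[CH:8]\[CH:3]=[CH2:10])=[CH2:7].O=[S:5]=O`. The step drawn here, read from left to right, is a cheletropic loss of sulfur dioxide from a 2,7-dihydrothiepine 1,1-dioxide to a hexa-1,3,5-triene whose middle double bond is cis along the chain. Two bonds break, C10-S5 and C7-S5, and S5 with its two oxygens becomes the separate molecule `O=S=O`. In the carbon skeleton, C10-C3 rises to a double bond, C8-C9 rises to a double bond and C6-C7 rises to a double bond. C3-C8 drops to a single bond, and C9-C6 drops to a single bond. What is new in `[CH2:10]=[CH:3]/[CH:8]=[CH:9]\[C:6](=[CH2:7])COC(C)=O` is an open chain of three double bonds, with C7 and C10 as methylene ends bearing two hydrogens each and no sulfur. In this class one molecule passes through the saddle point; its barriers here are measured from the reactant at its lowest located minimum, at B3LYP-D3(BJ)/def2-SVP, on that level's own geometries and harmonic frequencies, the gas ideal at 1 atm, 298.15 K. From electronic to Gibbs free energy a barrier adds three changes: zero-point energy, thermal enthalpy, and entropy times minus the temperature. In free energy the barrier of this step reads 17.2 kcal/mol, in electronic energy 21.9 kcal/mol: they differ by the correction, -4.7 kcal/mol. Four in five of 109 counted steps of the class show a correction from -4.7 kcal/mol to -3.1 kcal/mol, median -4.0 kcal/mol; this step's correction lies at the lower end of that range. A margin of 0.9 kcal/mol around the electronic barrier less 4.0 kcal/mol took in at least four in five of these steps: keep it for a further step. Here: 21.9 kcal/mol less 4.0 kcal/mol leaves 17.9 kcal/mol, against 17.2 kcal/mol computed: 0.7 kcal/mol apart, inside the margin. With the geometries unchanged, a better level, ωB97M-V/def2-TZVP, gives this step an electronic barrier of 39.0 kcal/mol.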